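Which carbon of the triple bond does the substituted nitrogen of this azide bond to? Begin with the two molecules. The azide `N#CC[N:4]=[N+:7]=[N-:5]` is a chain of three nitrogens: N4 carries the cyanomethyl group, N7 stands in the middle and N5 is the free end. The alkyne `C[C:9]#[C:8]Cc1ccccc1` has two different ends: C9 carries a methyl group and C8 a benzyl group. Each end of the azide has to find a carbon of the alkyne, and the drawing allows two ways of pairing them.

Here is the first pairing, path 1: `N#CC[N:4]=[N+:7]=[N-:5].C[C:9]#[C:8]Cc1ccccc1>>C[c:9]1[n:4](CC#N)[n:7][n:5][c:8]1Cc1ccccc1`. N4-C9 forms and N5-C8 forms. The product `Cc1c(Cc2ccccc2)nnn1CC#N` has the methyl group on the ring carbon next to the substituted nitrogen, and the benzyl group on the ring carbon next to the free-end nitrogen.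

Now the second pairing, path 2: `N#CC[N:4]=[N+:7]=[N-:5].C[C:9]#[C:8]Cc1ccccc1>>C[c:9]1[n:5][n:7][n:4](CC#N)[c:8]1Cc1ccccc1`. N4-C8 forms and N5-C9 forms. In the product `Cc1nnn(CC#N)c1Cc1ccccc1` the two carbon groups have traded places. Each product holds a five-membered ring of three nitrogens and two carbons, and the two rings differ only in where the methyl and benzyl groups stand.

Two questions are open. How far have the new bonds come at each transition state? And how high does each transition state stand?

For the first question you need a measure of bond change: bond orders are Wiberg bond orders in the IAO basis, at B3LYP-D3(BJ)/def2-SVP. Start with path 1. N4-C9 has made 18% of its change in bond order at the transition state of path 1, and N5-C8 has made 22% of its change in bond order. How do these two bonds stand relative to each other? At the transition state of path 1, N5-C8 and N4-C9 are about equally far along. Turn now to path 2. N4-C8 has made 20% of its change in bond order at the transition state of path 2, and N5-C9 has made 25% of its change in bond order. Where do these saddle points lie along their paths? The transition state is early in both paths.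

On to the heights, and here is how to read them: unless the sentence names something else, read every energy as electronic energy at ωB97M-V/def2-TZVP on geometries from B3LYP-D3(BJ)/def2-SVP in the gas phase and every barrier as measured from the separated molecules. Now put the two transition states side by side: from path 2 to path 1 the barrier in electronic energy above the separated molecules at ωB97M-V/def2-TZVP//B3LYP-D3(BJ)/def2-SVP in the gas phase goes up by 2.9 kcal/mol, from 16.4 kcal/mol to 19.3 kcal/mol. What is the verdict on the two pairings? Path 2 is favoured over path 1, of the paths computed.

Do the two transition states differ in how far the new bonds have come? The two paths are about the same in the mean share of their change in bond order that the two forming bonds have made and the synchronicity, all at the transition state.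

What about the two products, with their swapped groups? The reaction energy in electronic energy between the separate, relaxed molecules of the two sides at ωB97M-V/def2-TZVP//B3LYP-D3(BJ)/def2-SVP in the gas phase on path 2, -76.6 kcal/mol, is lower than that on path 1, -75.1 kcal/mol.

One more comparison remains, this time with the energies from the method that supplied the geometries: the barrier in electronic energy above the separated molecules at B3LYP-D3(BJ)/def2-SVP in the gas phase on path 2, 10.0 kcal/mol, is lower than that on path 1, 13.5 kcal/mol.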